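`CC(=O)OC[C:5](=[O:9])[CH:10]=[C:1]=[O:7].[CH:4]#[CH:6]>>CC(=O)OC[c:5]1[o:9][cH:4][cH:6][c:1](=[O:7])[cH:10]1`

`Clc1ccc([C:5]([CH:10]=[C:1]=[O:7])=[O:9])cc1.[CH:4]#[CH:6]>>Clc1ccc(-[c:5]2[cH:10][c:1](=[O:7])[cH:6][cH:4][o:9]2)cc1`

The two reactions shown share their class: either one, taken from left to right as drawn, is a [4+2] cycloaddition of an alpha-oxoketene with an alkyne to a 4H-pyran-4-one.

One group changes: the group on C5 is acetoxymethyl in the acetoxymethyl member and 4-chlorophenyl in the 4-chlorophenyl member. The left-hand side of each reaction has two molecules. One is the alpha-oxoketene, where C5 carries O9 as a carbonyl oxygen and is singly bonded to C10, C10 is double-bonded to C1, and C1 is double-bonded to O7. The other is the alkyne, with C4 triple-bonded to C6. The right-hand side has a single molecule built on a six-membered ring. That ring runs O9, C4, C6, C1, C10, C5 and back to O9, with O7 outside it on C1.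

The bond changes are the same in both members. Two bonds form: O9-C4 and C1-C6. No atoms part company. O9-C5 drops to a single bond, C10-C1 drops to a single bond, C5-C10 rises to a double bond, and C4-C6 goes from triple to double. The changed group stands directly on C5, an atom whose bonds change: on the left it is the carbonyl carbon, on the right the ring carbon between O9 and C10.

The four numbers rest on the structures optimised in the gas phase; only the medium changes; the reaction energies stay electronic and at B3LYP-D3(BJ)/def2-SVP; reaction energies are ranked with their signs, the more negative being the lower, and not ranked at 1.0 kcal/mol or less apart; both reaction energies are defined alike: the difference between the separate, relaxed molecules of the two sides, with the left-hand side subtracted.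

In the gas phase, -61.4 kcal/mol is computed as the reaction energy of the acetoxymethyl member, -64.3 kcal/mol as that of the 4-chlorophenyl member: the 4-chlorophenyl member is lower in reaction energy by 2.9 kcal/mol.

For the reaction energy in a conductor-like polarizable continuum model of acetonitrile the calculation returns -61.0 kcal/mol for the acetoxymethyl member and -63.3 kcal/mol for the 4-chlorophenyl member; the difference comes to 2.3 kcal/mol, and the lower value belongs to the 4-chlorophenyl member.

Run the 4-chlorophenyl member's reaction forwards and the acetoxymethyl member's backwards, on paper: the energy of that exchange is the 4-chlorophenyl member's reaction energy less the acetoxymethyl member's.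

The acetoxymethyl member's reaction energy shifts by +0.4 kcal/mol between the gas phase and the conductor-like model of acetonitrile; the 4-chlorophenyl member's shifts by +1.0 kcal/mol; that takes the difference from -2.9 kcal/mol to -2.3 kcal/mol: a change of 0.6 kcal/mol.

Within the class (333 counted pairs from 229 reactions), this change of medium shifts a reaction energy by 0.9 kcal/mol and the difference within a pair by 0.4 kcal/mol, median sizes; in eight pairs out of ten the difference changes by at most 1.1 kcal/mol; 217 pairs can be ranked in the gas phase, and in the conductor-like model of acetonitrile the ranking is unchanged in 196, reversed in 1 and lost, as too close, in 20; that count includes this pair.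

If a further pair from the class is to be judged, the difference in the conductor-like model of acetonitrile can be put equal to the one in the gas phase, a rule that is off by 1.1 kcal/mol or less eight times out of ten; the ranking is kept in 196 of 217 ranked pairs; single reaction energies are shifted at least twice as much, 0.9 kcal/mol against 0.4 kcal/mol in the median; the counts compare one setting with the other and give no verdict on the continuum model.

This pair: a change of 0.6 kcal/mol in the difference, within the 1.1 kcal/mol that covers eight pairs in ten; the ranking is the same both times: the 4-chlorophenyl member lies lower in the gas phase and in the conductor-like model of acetonitrile.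

How often such an estimate holds was counted on some computed cases of the class; for further cases it may hold less often.

On the same geometries the more reliable ωB97M-V/def2-TZVP gives gas-phase reaction energies of -56.4 kcal/mol for the acetoxymethyl member and -56.9 kcal/mol for the 4-chlorophenyl member. By those values the two reaction energies are too close to rank. In acetonitrile, by the same solvent shifts as above, they become -56.0 kcal/mol for the acetoxymethyl member and -55.9 kcal/mol for the 4-chlorophenyl member, so there the two reaction energies are too close to rank.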